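`C[Si](C)(C)[N:1]=[N+:8]=[N-:4].Fc1ccccc1[C:3]#[CH:9]>>C[Si](C)(C)[n:1]1[n:8][n:4][cH:9][c:3]1-c1ccccc1F`

`C[Si](C)(C)[N:1]=[N+:8]=[N-:4].Clc1ccc([C:3]#[CH:9])cc1>>C[Si](C)(C)[n:1]1[n:8][n:4][cH:9][c:3]1-c1ccc(Cl)cc1`

Read from left to right, both reactions drawn here are of one class: each is a 1,3-dipolar cycloaddition of an azide to an alkyne.

The 2-fluorophenyl member and the 4-chlorophenyl member differ in one group, the aryl ring on C3. That ring is attached directly to an atom that gains a bond. In the 2-fluorophenyl member, the fluorine stands on the ring carbon next to the one bonded to C3; in the 4-chlorophenyl member, the chlorine stands on the ring carbon opposite that point of attachment. Neither halogen is bonded to a reacting atom.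

The azide partner is the same in both reactions: trimethylsilyl azide, in which a silicon atom carrying three methyl groups is bonded to N1, one end of the chain N1, N8, N4. N8 carries the formal positive charge and N4 the formal negative charge. Each alkyne partner is a terminal alkyne: C3 and C9 are joined by a triple bond, and C9 carries a hydrogen.

Two bonds form, N1-C3 and N4-C9. No bond breaks as drawn: N1-N8, N8-N4 and C3-C9 remain in the product as ring bonds. Each product is a triazole, a five-membered ring of N1, N8, N4, C9 and C3. In it, the trimethylsilyl group stands on N1, the hydrogen on C9 and the aryl ring on C3, with the 2-fluorophenyl ring in one product and the 4-chlorophenyl ring in the other.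

Both levels use one set of geometries, optimised at B3LYP-D3(BJ)/def2-SVP; the numbers compared are electronic energies in the gas phase; the two barriers have the same kind of zero: the separated molecules; two barriers that lie 1.0 kcal/mol or less apart count as too close to call.

At B3LYP-D3(BJ)/def2-SVP the barrier is 13.5 kcal/mol for the 2-fluorophenyl member and 14.8 kcal/mol for the 4-chlorophenyl member; the gap is 1.3 kcal/mol, and the lower barrier is the 2-fluorophenyl member's.

At B3LYP-D3(BJ)/def2-TZVP, the 2-fluorophenyl member has a barrier of 18.4 kcal/mol and the 4-chlorophenyl member one of 18.8 kcal/mol: the two lie 0.4 kcal/mol apart, too close to call.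

From B3LYP-D3(BJ)/def2-SVP to B3LYP-D3(BJ)/def2-TZVP the 2-fluorophenyl member's barrier moves by +4.9 kcal/mol and the 4-chlorophenyl member's by +4.0 kcal/mol: the gap (the 4-chlorophenyl member's barrier less the 2-fluorophenyl member's) goes from +1.3 kcal/mol to +0.4 kcal/mol and so moves by 0.9 kcal/mol.

Among 697 counted pairs that 504 reactions of the class form, 3.9 kcal/mol is the median size of a barrier's move and 0.3 kcal/mol that of a gap's; eight of ten gaps move by 0.7 kcal/mol or less; of the 370 pairs whose gap is called at B3LYP-D3(BJ)/def2-SVP, the order at B3LYP-D3(BJ)/def2-TZVP is the same in 296, the reverse in 1 and too close to call in 73; this pair is one of those counted.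

With a further pair of the class in view, the gap at B3LYP-D3(BJ)/def2-SVP stands for the gap at B3LYP-D3(BJ)/def2-TZVP, give or take 0.7 kcal/mol in eight cases of ten; a single barrier is another matter: its median move, 3.9 kcal/mol, is at least twice the gap's, 0.3 kcal/mol; these numbers leave aside how near either level comes to the truth.

For this pair the gap's move is 0.9 kcal/mol: beyond the 0.7 kcal/mol that covers eight cases of ten; the pair's order, called at B3LYP-D3(BJ)/def2-SVP, comes too close to call at B3LYP-D3(BJ)/def2-TZVP.

How often such an estimate holds was counted on some computed cases of the class; for further cases it may hold less often.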